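`O=[C:8]=[CH:6]Br.CC[CH:1]=[O:2]`

Let me look at what is drawn. Bromine sits on C6, the terminal carbon of the ketene `O=[C:8]=[CH:6]Br`, and C6 also carries one hydrogen. C6 is double-bonded to C8. C8 is the central carbon and carries the ketene oxygen. The other partner is `CC[CH:1]=[O:2]`. An ethyl group sits on C1, one hydrogen sits on C1 too, and C1 is double-bonded to O2. That is all the substitution there is.

Next I fix the bonds. C6-C1 forms. C8-O2 forms. C6-C8 drops to a single bond, and C1-O2 drops to a single bond. The bromine stays on C6 and the ethyl group stays on C1. The ketene oxygen stays on C8 as a carbonyl oxygen. The drawn product `CC[C@H:1]1[O:2][C:8](=O)[C@@H:6]1Br` holds a four-membered ring. I trace the links in that ring: C1 to C6, C6 to C8, C8 to O2, O2 back to C1. As drawn, from left to right, this step is a [2+2] cycloaddition of a ketene with a carbonyl compound to a beta-lactone.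

Before I touch any number, I take up the forecaster's reasoning from the structures. The forecaster reasoned that C8 would be the natural electrophilic site, with the bromine on C6 pulling electron density further. It reasoned that O2 would be the natural nucleophile through its lone pairs. The forecaster expected that approach to rule out a symmetric, synchronous closure of the two new bonds. The oxygen-to-C8 contact should then develop ahead of the other one. The forecaster pictured negative charge on the ketene oxygen and on C6. It pictured positive charge on C1. Only afterwards should C6 swing in and close onto C1. The forecaster concluded that the path would run in two stages through a single transition state, with C8-O2 forming before C6-C1. It judged that this transition state would be central, with the ring still far from closed. The forecaster reasoned from the absence of a catalyst to a figure for the barrier. Four things now stand to be checked: the barrier, the sequence of the bonds, the position of the transition state and the shape of the path.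

Now I go to the calculation and walk the path from the reactant end. I settle the conventions at once. Unless something else is named, an energy here is an electronic energy at B3LYP-D3(BJ)/def2-SVP in the gas phase, and a barrier is counted from the complex of the two partners. Bond orders are Wiberg bond orders in the IAO basis.

What do I look at? The two contacts that have to close, C6-C1 and C8-O2. 1% into the stretch of the path in which the bonds change, the electronic energy at B3LYP-D3(BJ)/def2-SVP in the gas phase stands at 9.9 kcal/mol above the complex of the two partners; C6-C1 is 2.74 Å long (bond order 0.03), C8-O2 is 2.28 Å long (0.08).

I commit to those positions and move on. Next I look for the top of the climb. Where does it lie? The transition state comes at 32% of the stretch of the path in which the bonds change. Now the position. The blind forecast that the transition state would be central does not hold: judged by how far the bond changes have come, the transition state is early.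

How high is it? The climb comes out as a barrier in electronic energy above the complex of the two partners at B3LYP-D3(BJ)/def2-SVP in the gas phase that comes to 20.3 kcal/mol. Beside it stands a barrier in electronic energy above the complex of the two partners at ωB97M-V/def2-TZVP//B3LYP-D3(BJ)/def2-SVP in the gas phase that comes to 21.9 kcal/mol. The blind forecast of 28.0 kcal/mol for the barrier in electronic energy above the complex of the two partners at B3LYP-D3(BJ)/def2-SVP in the gas phase came out 7.7 kcal/mol too high.

Do the two new bonds change together or one after the other? I take each in turn. C8-O2 is half changed at 34% of the stretch of the path in which the bonds change. C6-C1 is half changed at 44% of that stretch. The blind forecast that C8-O2 would change before C6-C1 along the path has the numbers leaning its way: they put C8-O2 ahead, though not by enough on every measure for a firm call.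

What shape does the whole stretch have? The forecast that the path would run in two stages does not hold: the path has a single stage.

One more look at the molecule. Beyond the saddle point I return to the same two contacts. 49% into the stretch of the path in which the bonds change, the electronic energy at B3LYP-D3(BJ)/def2-SVP in the gas phase stands at 16.1 kcal/mol above the complex of the two partners; C6-C1 is 2.17 Å long (bond order 0.56), C8-O2 is 1.48 Å long (0.79). At 49% of that stretch the path is not yet at its end: the energy there lies 45.7 kcal/mol above the minimum at the product end of the path. The calculation gives a reaction energy of -29.6 kcal/mol in electronic energy between the minima at the two ends of the path at B3LYP-D3(BJ)/def2-SVP in the gas phase.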